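`CC[N:5]=[N+:2]=[N-:1].C1COC([C:8]#[N:9])O1`

Two bonds have to be made in this step, N5-C8 and N1-N9, and you can read both off the reaction as drawn: `CC[N:5]=[N+:2]=[N-:1].C1COC([C:8]#[N:9])O1>>CC[n:5]1[n:2][n:1][n:9][c:8]1C1OCCO1`. Start with the left-hand partner, the azide. You see a chain of three nitrogens: N5 carries the ethyl group and is joined to N2, and N2 is joined to the terminal N1. N2 bears a formal positive charge, N1 a formal negative one. Now turn to the other partner. C8 and N9 are the two atoms of the cyano group, drawn with a triple bond, and N9 has nothing else attached to it. C8 is attached to a carbon of a ring. That ring has five members, two of them oxygen atoms, and you find it drawn the same way on the right-hand side.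

What do the new connections do to the chain? With N5 bonded to C8 and N1 bonded to N9, the nitrogens and the cyano group close up: N5, N2, N1, N9 and C8 make a ring in the product, with the ethyl group on N5 and the oxygen-containing ring on C8. Nothing has to break outright: N5-N2, N2-N1 and C8-N9 remain as links between the same atoms, now inside the new ring, and the formal charges on N2 and N1 are gone.

As drawn, from left to right, this step is a 1,3-dipolar cycloaddition of an organic azide to a cyano group.

To walk along the path, you need two conventions. The setting, unless another is named: electronic energy, B3LYP-D3(BJ)/def2-SVP, the gas phase, with a barrier measured from the complex of the two partners. By bond order is meant the Wiberg bond order in the IAO basis, by charge the IAO charge.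

Where does the transition state lie? The transition state lies at 40% of the stretch of the path in which the bonds change. And how far have the bond changes come there? Judged by how far the bond changes have come at the transition state, 29% on average (under 40% early, over 60% late), the transition state is early; the per cent of the stretch says where it lies on the way, which is another measure.

What do N5-C8 and N1-N9 look like at that point, and where does the energy stand? At 40% of the stretch of the path in which the bonds change, the electronic energy at B3LYP-D3(BJ)/def2-SVP in the gas phase is 22.2 kcal/mol above the complex of the two partners, with N5-C8 at 1.90 Å (bond order 0.42), N1-N9 at 2.18 Å (0.32). As a barrier, the calculation gives a 22.2 kcal/mol barrier above the complex of the two partners, in electronic energy at B3LYP-D3(BJ)/def2-SVP in the gas phase. Beside it stands a 26.2 kcal/mol barrier above the complex of the two partners, in electronic energy at ωB97M-V/def2-TZVP//B3LYP-D3(BJ)/def2-SVP in the gas phase.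

The path runs in one stage.

Now stay with N5-C8 and N1-N9 on the other side of the transition state. At 97% of the stretch of the path in which the bonds change, the electronic energy at B3LYP-D3(BJ)/def2-SVP in the gas phase is 20.8 kcal/mol below the complex of the two partners, with N5-C8 at 1.39 Å (bond order 1.19), N1-N9 at 1.46 Å (1.17). Is that all? At 97% of that stretch the path is not yet at its end: the energy there lies 8.9 kcal/mol above the minimum at the product end of the path. For the whole step the calculation arrives at a reaction energy of -29.7 kcal/mol between the minima at the two ends of the path, in electronic energy at B3LYP-D3(BJ)/def2-SVP in the gas phase.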